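In `[cH:2]1[cH:6][cH:3][n:11][n:10][cH:8]1.COC(OC)[CH:7]=[CH2:9]>>COC(OC)[C@H:7]1[C@H:8]2[CH:2]=[CH:6][C@H:3]([N:11]=[N:10]2)[CH2:9]1`, the ring carbons C3 and C8 each carry one hydrogen and each are bonded to a ring nitrogen, C3 to N11 and C8 to N10, while on the alkene C7 carries a dimethoxymethyl group and C9 is a methylene end.

As drawn, from left to right, this step is a Diels-Alder reaction of an azine with an alkene.

The azine `[cH:2]1[cH:6][cH:3][n:11][n:10][cH:8]1` is pyridazine, a six-membered ring with two adjacent nitrogens. Its atoms run C2, C6, C3, N11, N10, C8 around the ring. The alkene `[CH2:9]=[CH:7]C(OC)OC` joins C7 to C9 by its double bond. On the product side, C3-C9 forms and C8-C7 forms. No pair of atoms bonded on the left comes apart on the right. C9-C7 drops to a single bond. N11-N10 rises to a double bond, and C2-C6 rises to a double bond. C3-N11, N10-C8, C6-C3 and C2-C8 each drop to a single bond. The product `COC(OC)[C@@H:7]1[CH2:9][C@@H:3]2[CH:6]=[CH:2][C@H:8]1[N:10]=[N:11]2` is bicyclic: C3 and C8 are bridgeheads, linked through C6 and C2, through N11 and N10, and through C9 and C7. In it, C9 is a methylene bonded to C3, and the dimethoxymethyl group stands on C7, which is bonded to C8.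

Electronic energies in the gas phase are used throughout; by reaction energy is meant the difference between the separate, relaxed molecules of the two sides; the two levels differ in how the energy is computed, not in the structures: the geometries are those of B3LYP-D3(BJ)/def2-SVP.

For this step the calculation gives a reaction energy of -10.9 kcal/mol at M06-2X/def2-TZVP and of -13.9 kcal/mol at ωB97M-V/def2-TZVP: a shift of -3.0 kcal/mol.

In this class, with 586 steps counted, the shift has a median of -3.1 kcal/mol, eight of ten from -3.7 kcal/mol to -2.6 kcal/mol; this step, one of those counted, lies inside that span.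

On a further step of the class, its reaction energy at M06-2X/def2-TZVP less 3.1 kcal/mol stands for the one at ωB97M-V/def2-TZVP, allowing 0.6 kcal/mol, as far as that span reaches from the median; that margin is on the change of level alone.

On this step: -10.9 kcal/mol less 3.1 kcal/mol gives -14.0 kcal/mol; at ωB97M-V/def2-TZVP the calculation gives -13.9 kcal/mol; the two values lie 0.1 kcal/mol apart, inside the margin.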